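Let us put the step on the board and read it slowly: `C[C:9]1(C)[S:3][CH:1]=[CH:7][CH:5]=[C:8]1c1cccc(F)c1>>C[C:9](C)=[C:8](c1cccc(F)c1)/[CH:5]=[CH:7]\[CH:1]=[S:3]`. On the left we have a ring of six members. C9 is the saturated ring carbon. It bears two methyl groups and is bonded to S3. Its other ring neighbour is C8, and C8 bears a phenyl ring with a fluorine at the meta position. Going on around the ring from C8 we meet C5, C7 and C1, and C1 carries the bond to S3. As drawn, C8 and C5 share a double bond, and so do C7 and C1. On the right we find an open chain: the two methyl groups sit on C9, now doubly bonded to C8, and the chain ends at C1 with a double bond to S3.

As drawn, from left to right, this step is a six-electron ring opening of a 2H-thiopyran, in which the bond from sulfur to the saturated ring carbon breaks, to an open-chain thiocarbonyl compound with a cis middle double bond.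

We can do the bookkeeping from the drawing. S3-C9 breaks. S3-C1 rises to a double bond. C9-C8 rises to a double bond, and C5-C7 does the same. C8-C5 drops to a single bond, and C7-C1 drops to a single bond.

How high is the saddle point between these two structures? From where do we count that height? What happens to the number when we keep the structures and change the level, and when we add a continuum for the solvent?

We fix the convention on the board: energies are given in electronic energy at ωB97M-V/def2-TZVP//B3LYP-D3(BJ)/def2-SVP in the gas phase, unless something else is named, and a barrier is counted from the reactant at its lowest located minimum. For this step the calculation gives a barrier of 30.8 kcal/mol at ωB97M-V/def2-TZVP//B3LYP-D3(BJ)/def2-SVP in the gas phase, in electronic energy, above the reactant at its lowest located minimum.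

Now the starting point of the count. The left side holds one molecule, and the end of the path on that side is a minimum of its own. Counting from that minimum, we write a barrier of 30.7 kcal/mol at ωB97M-V/def2-TZVP//B3LYP-D3(BJ)/def2-SVP in the gas phase, in electronic energy, above the minimum at the reactant end of the path.

Now we hold the structures still and change the level. Level after level on the same structures (the saddle point and the minima on both sides, from B3LYP-D3(BJ)/def2-SVP), the barrier in electronic energy above the reactant at its lowest located minimum in the gas phase reads 22.7 kcal/mol at B3LYP-D3(BJ)/def2-SVP, 28.4 kcal/mol at M06-2X/6-311+G(d,p), 27.7 kcal/mol at PBE0-D3(BJ)/def2-TZVP and 30.8 kcal/mol at ωB97M-V/def2-TZVP.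

Next we set two of these against the level of the geometry, one shift under the other. With B3LYP-D3(BJ)/def2-SVP as the reference, M06-2X/6-311+G(d,p)//B3LYP-D3(BJ)/def2-SVP gives a barrier, counted from the reactant at its lowest located minimum, that is 5.7 kcal/mol higher, in electronic energy in the gas phase. With B3LYP-D3(BJ)/def2-SVP as the reference, PBE0-D3(BJ)/def2-TZVP//B3LYP-D3(BJ)/def2-SVP gives a barrier, counted from the reactant at its lowest located minimum, that is 5.0 kcal/mol higher, in electronic energy in the gas phase.

Last come two solvents, each with two continuum models. For the first solvent, going from the gas phase to a conductor-like polarizable continuum model of acetonitrile at B3LYP-D3(BJ)/def2-SVP, in electronic energy, moves the barrier, counted from the reactant at its lowest located minimum, by 0.4 kcal/mol, which counts as about the same, and going from the gas phase to the SMD (solvation model based on density) continuum model of acetonitrile at B3LYP-D3(BJ)/def2-SVP, in electronic energy, moves the barrier, counted from the reactant at its lowest located minimum, by 0.5 kcal/mol, which counts as about the same. For the second solvent, going from the gas phase to a conductor-like polarizable continuum model of toluene at B3LYP-D3(BJ)/def2-SVP, in electronic energy, moves the barrier, counted from the reactant at its lowest located minimum, by 0.2 kcal/mol, which counts as about the same, and going from the gas phase to the SMD (solvation model based on density) continuum model of toluene at B3LYP-D3(BJ)/def2-SVP, in electronic energy, moves the barrier, counted from the reactant at its lowest located minimum, by 0.5 kcal/mol, which counts as about the same.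

Where does the step lead? The step has an 18.6 kcal/mol reaction energy at B3LYP-D3(BJ)/def2-SVP in the gas phase, in electronic energy, between the minima at the two ends of the path. It also shows a 23.9 kcal/mol reaction energy at ωB97M-V/def2-TZVP//B3LYP-D3(BJ)/def2-SVP in the gas phase, in electronic energy, between the minima at the two ends of the path.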